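Bonds made and broken in `COC[C@@:4]1(F)[CH:5]=[CH:7][C:8]1=O>>COC/[C:4](F)=[CH:5]\[CH:7]=[C:8]=O`: C8-C4 breaks, and no new bond forms anywhere. Everything else is a change of order between atoms that stay joined. C8-C7 rises to a double bond, C5-C4 rises to a double bond, and C7-C5 drops to a single bond.

Note to self, left side: a ring of four carbons, running C4, C5, C7, C8 and back to C4. C8 is the carbonyl carbon, with the oxygen on it. C5 and C7 are the two alkene carbons, with one hydrogen each. C4 is the saturated corner: besides its two ring neighbours it carries the fluorine and the methoxymethyl group, so it has four different groups on it, and the drawing gives it a set configuration.

Right side: no ring left. The same four carbons now form an open chain with C4 at one end and C8 at the other, and the oxygen is still on C8. C8 has two neighbours, C7 and the oxygen, with a double bond to each, and that end of the chain is a ketene. C4 has three neighbours and stops being a stereocentre. What the drawing fixes now is the geometry of the C5-C4 double bond, with the methoxymethyl group on the same side as C7 and the fluorine across from it.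

Check with curved arrows: the pair of C8-C4 goes into C5-C4, and the second pair of C7-C5 goes into C8-C7. Two arrows cover all four bonds. Neither side has a formal charge, the hydrogens and the fluorine keep their partners, and the two structures are isomers.

How high is the climb for this ring opening?

Energies are electronic, at B3LYP-D3(BJ)/def2-SVP; the barrier is counted from the minimum at the reactant end of the path; each number in a solvent rests on single points at the gas-phase geometries and is set against the gas phase; 0.5 kcal/mol or less counts as about the same.

For the ring opening, the calculation gives a barrier of 22.8 kcal/mol in the gas phase.

For acetonitrile, the conductor-like model raises the barrier by 2.2 kcal/mol; SMD raises it by 2.4 kcal/mol.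

For toluene, the conductor-like model raises the barrier by 1.2 kcal/mol; SMD raises it by 1.4 kcal/mol.

In the conductor-like model the barrier comes out 1.0 kcal/mol higher in acetonitrile than in toluene.

Charges are IAO charges.

The labelled atoms are C4, C5, C7 and C8, the four ring carbons of `COC[C@@:4]1(F)[CH:5]=[CH:7][C:8]1=O` as drawn: C8-C4 breaks, C8-C7 and C5-C4 rise to double bonds, and C7-C5 drops to a single bond.

The labelled atoms bear about as much charge, whatever its sign, at the transition state as at the reactant end of the path.

Take 100 steps computed alike whose labelled atoms bear about as much charge, signs aside, at the transition state: acetonitrile in the conductor-like model lowers the barrier in 51 of them, leaves it about the same in 33 and raises it in 16; this step is among the 16 with the higher barrier; in SMD acetonitrile raises this step's barrier.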